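The two reactions can be read group by group. In `[CH:6]#[N+:1][S-:9]` the carbon C6 carries a hydrogen, and in `FC(F)[C:6]#[N+:1][S-:9]` the same carbon carries a difluoromethyl group. The alkene `CCO[CH:7]=[C:4](C)C` has an ethoxy group on C7 and two methyl groups on C4. The reaction as drawn, `[CH:6]#[N+:1][S-:9].CCO[CH:7]=[C:4](C)C>>CCO[C@H:7]1[CH:6]=[N:1][S:9][C:4]1(C)C`, joins C6 to C7 and S9 to C4, and two bonds form. The product of the difluoromethyl member is `CCO[C@@H:7]1[C:6](C(F)F)=[N:1][S:9][C:4]1(C)C`, a five-membered ring. The one change sits on C6, an atom that gains a bond; its fluorines stand on the carbon attached to C6.

The forecaster reasoned that the ethoxy group would raise the filled orbital of the alkene. It expected that orbital to interact chiefly with the empty orbital of the dipole. The forecaster argued that a difluoromethyl group on C6 should lower that empty orbital, and it thought hydrogen would offer no such help. The forecaster expected two things to push the other way: the room the group takes near the forming bond and some stabilisation of the dipole. It concluded that the difluoromethyl member should have the lower barrier, and it expected the margin to stay limited because the effect would be inductive.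

What follows is electronic energy at ωB97M-V/def2-TZVP on geometries from B3LYP-D3(BJ)/def2-SVP in the gas phase wherever nothing else is named, with each barrier counted from the separated molecules. As to direction, the blind forecast that the difluoromethyl member would have the lower barrier holds: the barrier in electronic energy above the separated molecules at ωB97M-V/def2-TZVP//B3LYP-D3(BJ)/def2-SVP in the gas phase for the difluoromethyl member, 9.6 kcal/mol, is lower than that for the hydrogen member, 15.3 kcal/mol. The blind forecast of 1.5 kcal/mol for the gap by which the difluoromethyl member would lie below the other, both barriers taken in electronic energy above the separated molecules at ωB97M-V/def2-TZVP//B3LYP-D3(BJ)/def2-SVP in the gas phase, came out 4.2 kcal/mol too small. Read from one member to the other, the barrier in electronic energy above the separated molecules at ωB97M-V/def2-TZVP//B3LYP-D3(BJ)/def2-SVP in the gas phase of the difluoromethyl member lies 5.7 kcal/mol below that of the hydrogen member.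

What do the two transition states look like? By bond order is meant the Wiberg bond order in the IAO basis, by charge the IAO charge, at B3LYP-D3(BJ)/def2-SVP. The transition state is early in both members. The group stands on C6, and the natural place to look is the bond that this carbon gains. The two members are about the same in the C6-C7 distance, the charge on C7 and the charge on C4, all at the transition state. On C6 itself, the charge on C6 at the transition state of the difluoromethyl member, 0.03 e, is more positive than that at the transition state of the hydrogen member, -0.07 e. The sulfur terminus appears as S9 with a charge of -0.02 e at the transition state of the hydrogen member, set beside S9 with a charge of 0.00 e at the transition state of the difluoromethyl member.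

Where the step ends, the reaction energy in electronic energy between the separate, relaxed molecules of the two sides at ωB97M-V/def2-TZVP//B3LYP-D3(BJ)/def2-SVP in the gas phase for the hydrogen member, -49.3 kcal/mol, is higher than that for the difluoromethyl member, -56.7 kcal/mol. Beside the main barriers, the barrier in electronic energy above the separated molecules at B3LYP-D3(BJ)/def2-SVP in the gas phase for the difluoromethyl member, 2.9 kcal/mol, is lower than that for the hydrogen member, 9.9 kcal/mol.

The remaining bond joins the sulfur to the dimethyl carbon. S9-C4 at the transition state of the hydrogen member, 2.88 Å, is shorter than that bond at the transition state of the difluoromethyl member, 2.95 Å. Does the S9-C4 distance at the transition state go along with the barrier here?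

In this pair the lower barrier in electronic energy above the separated molecules at ωB97M-V/def2-TZVP//B3LYP-D3(BJ)/def2-SVP in the gas phase goes with the longer S9-C4 distance at the transition state.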